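Read the reaction as drawn: `C/C=C(\N)[CH2:4][NH:5][CH:1](C)[CH3:6]>>C[CH:1]=[CH2:6].[H]/[N:5]=[CH:4]\C(N)=C\C.[H][H]`. On the left, N5 carries one hydrogen and has two carbon neighbours. One neighbour, C1, bears a methyl group and also C6, a second methyl carbon that holds H6. The other neighbour, C4, holds H4 and is joined to an alkene carbon bearing an amino group; the other end of that double bond carries a methyl group. What has to change? The bonds C1-N5, C6-H6 and C4-H4 break, H4-H6 forms, and C1-C6 and C4-N5 each rise to a double bond. The right side shows three separate molecules: a three-carbon alkene, an imine that keeps the amino-bearing double bond, and molecular hydrogen. At the saddle point the reacting atoms form a ring of six atoms.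

Where do the structures come from? The saddle point and the minima on both sides were optimised at B3LYP-D3(BJ)/def2-SVP in gas phase, and every other level named here is a single point on those structures. Two questions stay open. How high is the barrier, and how far do the numbers differ from level to level?

What follows is electronic energy at B3LYP-D3(BJ)/def2-SVP in the gas phase wherever nothing else is named, with each barrier counted from the minimum at the reactant end of the path. Here the calculation finds a barrier of 80.6 kcal/mol in electronic energy above the minimum at the reactant end of the path at B3LYP-D3(BJ)/def2-SVP in the gas phase. The same step comes with a 47.1 kcal/mol reaction energy in electronic energy between the minima at the two ends of the path at B3LYP-D3(BJ)/def2-SVP in the gas phase.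

What does a second level say? Take B3LYP/def2-SVP as a single point. It yields a barrier of 82.9 kcal/mol in electronic energy above the minimum at the reactant end of the path at B3LYP/def2-SVP//B3LYP-D3(BJ)/def2-SVP in the gas phase. For the two ends of the path it yields a 45.1 kcal/mol reaction energy in electronic energy between the minima at the two ends of the path at B3LYP/def2-SVP//B3LYP-D3(BJ)/def2-SVP in the gas phase. How large is the shift in the barrier? Going from B3LYP-D3(BJ)/def2-SVP to B3LYP/def2-SVP//B3LYP-D3(BJ)/def2-SVP, in electronic energy in the gas phase, raises the barrier, counted from the minimum at the reactant end of the path, by 2.3 kcal/mol.

A third level, ωB97M-V/def2-TZVP, has a different functional and a different basis set. This single point delivers a barrier of 89.0 kcal/mol in electronic energy above the minimum at the reactant end of the path at ωB97M-V/def2-TZVP//B3LYP-D3(BJ)/def2-SVP in the gas phase. Beside it stands a 47.9 kcal/mol reaction energy in electronic energy between the minima at the two ends of the path at ωB97M-V/def2-TZVP//B3LYP-D3(BJ)/def2-SVP in the gas phase. And the shift for this barrier? Going from B3LYP-D3(BJ)/def2-SVP to ωB97M-V/def2-TZVP//B3LYP-D3(BJ)/def2-SVP, in electronic energy in the gas phase, raises the barrier, counted from the minimum at the reactant end of the path, by 8.4 kcal/mol.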